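Read as drawn, the reactant `[CH3:4][C:1](=O)[N-:3][O:8][C:7](=O)C1OCCO1` is an anion with its formal charge on N3. N3 is bonded to C1, the carbonyl carbon that also carries the methyl carbon C4, and to O8, the single-bonded oxygen of a second acyl group at C7. Next to C7 stands a ring carbon. That ring has five atoms, two of them oxygens, and both oxygens are bonded to the carbon that carries the carbonyl group. With labels on the reacting atoms, the step is written `O=[C:1]([CH3:4])[N-:3][O:8][C:7](=O)C1OCCO1>>O=[C:1]=[N:3][CH3:4].O=[C:7](C1OCCO1)[O-:8]`.

As drawn, from left to right, this step is a Lossen rearrangement of an O-acyl hydroxamate anion to an isocyanate and a carboxylate ion.

The new bond C4-N3 forms, while C4-C1 and N3-O8 break. In the drawn product, C1-N3 rises to a double bond.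

How high should the climb be? From these structures the forecaster reasoned that the two ring oxygens should make the departing carboxylate a better leaving group, and that this would lower the barrier. The forecaster judged methyl a poor migrator that would leave the transition state somewhat later and higher. The forecaster assumed that a charge spread onto the carbonyl oxygen would stabilise the starting point. For the overall change, the forecaster expected a downhill step, and it reasoned that a delocalized carboxylate, a cumulated double-bond system and the loss of the weak nitrogen-oxygen single bond should drive it.

What follows is electronic energy at ωB97M-V/def2-TZVP on geometries from B3LYP-D3(BJ)/ma-def2-SVP (with p functions on hydrogen) in a conductor-like polarizable continuum model of water wherever nothing else is named, with each barrier counted from the reactant at its lowest located minimum; the geometries were optimised in that medium too. The calculation places the saddle point behind a 28.1 kcal/mol barrier in electronic energy above the reactant at its lowest located minimum at ωB97M-V/def2-TZVP//B3LYP-D3(BJ)/ma-def2-SVP (with p functions on hydrogen) in a conductor-like polarizable continuum model of water. The blind forecast of 25.0 kcal/mol for the barrier in electronic energy above the reactant at its lowest located minimum at ωB97M-V/def2-TZVP//B3LYP-D3(BJ)/ma-def2-SVP (with p functions on hydrogen) in a conductor-like polarizable continuum model of water came out 3.1 kcal/mol too low.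

One saddle point can be quoted in several kinds of energy. Once zero-point energy enters, the step carries a 25.3 kcal/mol barrier in electronic energy with zero-point energy above the reactant at its lowest located minimum at ωB97M-V/def2-TZVP//B3LYP-D3(BJ)/ma-def2-SVP (with p functions on hydrogen) in a conductor-like polarizable continuum model of water. Enthalpy brings a 25.9 kcal/mol barrier in enthalpy above the reactant at its lowest located minimum at ωB97M-V/def2-TZVP//B3LYP-D3(BJ)/ma-def2-SVP (with p functions on hydrogen) in a conductor-like polarizable continuum model of water. Harmonic vibrations throughout yield a 23.5 kcal/mol barrier in free energy (harmonic, 1 atm) above the reactant at its lowest located minimum at ωB97M-V/def2-TZVP//B3LYP-D3(BJ)/ma-def2-SVP (with p functions on hydrogen) in a conductor-like polarizable continuum model of water.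

The treatment of low modes after Grimme gives each vibration an entropy between that of a harmonic oscillator and that of a free rotor, closer to the rotor the softer the vibration, and it keeps zero-point energy and enthalpy harmonic. With that treatment the calculation reaches a 24.3 kcal/mol barrier in free energy (low modes after Grimme, 1 atm) above the reactant at its lowest located minimum at ωB97M-V/def2-TZVP//B3LYP-D3(BJ)/ma-def2-SVP (with p functions on hydrogen) in a conductor-like polarizable continuum model of water. Referred to the other standard state, the harmonic treatment yields a 23.5 kcal/mol barrier in free energy (harmonic, 1 M) above the reactant at its lowest located minimum at ωB97M-V/def2-TZVP//B3LYP-D3(BJ)/ma-def2-SVP (with p functions on hydrogen) in a conductor-like polarizable continuum model of water. In that same standard state, the treatment after Grimme yields a 24.3 kcal/mol barrier in free energy (low modes after Grimme, 1 M) above the reactant at its lowest located minimum at ωB97M-V/def2-TZVP//B3LYP-D3(BJ)/ma-def2-SVP (with p functions on hydrogen) in a conductor-like polarizable continuum model of water.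

Where the step leads is the last question. The step ends with a reaction energy of -34.0 kcal/mol in electronic energy between the minima at the two ends of the path at B3LYP-D3(BJ)/ma-def2-SVP (with p functions on hydrogen) in a conductor-like polarizable continuum model of water. The calculation finds a reaction energy of -29.3 kcal/mol in electronic energy between the minima at the two ends of the path at ωB97M-V/def2-TZVP//B3LYP-D3(BJ)/ma-def2-SVP (with p functions on hydrogen) in a conductor-like polarizable continuum model of water. The step shows a reaction energy of -27.2 kcal/mol in electronic energy between the separate, relaxed molecules of the two sides at ωB97M-V/def2-TZVP//B3LYP-D3(BJ)/ma-def2-SVP (with p functions on hydrogen) in a conductor-like polarizable continuum model of water. The blind forecast of -38.0 kcal/mol for the reaction energy in electronic energy between the separate, relaxed molecules of the two sides at ωB97M-V/def2-TZVP//B3LYP-D3(BJ)/ma-def2-SVP (with p functions on hydrogen) in a conductor-like polarizable continuum model of water came out 10.8 kcal/mol too low.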